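`O=[C:6]1[C@@H:8]2[CH:9]=[CH:7][C@:11](C(F)(F)F)([O:10]1)[CH:5]=[C:2]2C(F)(F)F`

What does swapping the trifluoromethyl group on C2 for a methylthio group do to the loss of carbon dioxide from this bridged lactone?

Let us take it slowly and start with the drawings. The trifluoromethyl member is `O=[C:6]1[C@@H:8]2[CH:9]=[CH:7][C@:11](C(F)(F)F)([O:10]1)[CH:5]=[C:2]2C(F)(F)F>>O=[C:6]=[O:10].FC(F)(F)[c:11]1[cH:7][cH:9][cH:8][c:2](C(F)(F)F)[cH:5]1`, and the methylthio member is `CS[C:2]1=[CH:5][C@@:11]2(C(F)(F)F)[CH:7]=[CH:9][C@@H:8]1[C:6](=O)[O:10]2>>O=[C:6]=[O:10].CS[c:2]1[cH:8][cH:9][cH:7][c:11](C(F)(F)F)[cH:5]1`. In both, a lactone bridge runs from C8 through the carbonyl carbon C6 and the ring oxygen O10 to C11. The bonds that break are C8-C6 and C11-O10. Carbon dioxide leaves, and the six ring carbons remain as a benzene ring. C11 carries a trifluoromethyl group in both members. The one change sits on C2, the alkene carbon bonded directly to C8. Neither breaking bond touches C2, but it stands right next to an atom that holds one of them.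

What could a chemist say from the structures alone? The forecaster reasoned that C11-O10 would stretch ahead of C8-C6. It reasoned that positive charge would then spread over the carbon skeleton, with C2 at one end of that array. The forecaster argued that a methylthio group would donate its sulfur lone pairs into this cation. It reasoned that a trifluoromethyl group would destabilise the same transition state by inductive withdrawal. The forecaster reasoned that the effect would act through a spread-out charge, which should limit the gap. The forecaster expected the methylthio member to have the lower barrier, and it guessed a size for the gap.

What follows is electronic energy at ωB97M-V/def2-TZVP on geometries from B3LYP-D3(BJ)/def2-SVP in the gas phase wherever nothing else is named, with each barrier counted from the minimum at the reactant end of the path. For the two barriers, the blind forecast that the methylthio member would have the lower barrier holds: the barrier in electronic energy above the minimum at the reactant end of the path at ωB97M-V/def2-TZVP//B3LYP-D3(BJ)/def2-SVP in the gas phase for the methylthio member, 20.2 kcal/mol, is lower than that for the trifluoromethyl member, 22.0 kcal/mol. The blind forecast of 3.0 kcal/mol for the gap by which the methylthio member would lie below the other, both barriers taken in electronic energy above the minimum at the reactant end of the path at ωB97M-V/def2-TZVP//B3LYP-D3(BJ)/def2-SVP in the gas phase, came out 1.2 kcal/mol too large, which counts as a hit. Side by side, the barrier in electronic energy above the minimum at the reactant end of the path at ωB97M-V/def2-TZVP//B3LYP-D3(BJ)/def2-SVP in the gas phase of the methylthio member lies 1.8 kcal/mol below that of the trifluoromethyl member.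

Now look inside each transition state. The bond orders are of Wiberg's kind, in the IAO basis, at B3LYP-D3(BJ)/def2-SVP. The change stands next to C8, and the bond to ask about is C8-C6. C8-C6 at the transition state of the trifluoromethyl member, 1.77 Å, is longer than that bond at the transition state of the methylthio member, 1.72 Å, and the share of its change in bond order that C8-C6 has made at the transition state of the trifluoromethyl member, 31%, is larger than that at the transition state of the methylthio member, 25%.

Then comes C11-O10, at the other end of the lactone bridge. The share of its change in bond order that C11-O10 has made at the transition state of the trifluoromethyl member, 50%, and that at the transition state of the methylthio member, 52%, are about the same. The calculation has C11-O10 at 1.91 Å at the transition state of the trifluoromethyl member and C11-O10 at 1.94 Å at the transition state of the methylthio member.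

Now compare the two bonds within each member. At the transition state of the trifluoromethyl member, C11-O10 is further along than C8-C6, and C11-O10 is further along than C8-C6 at the transition state of the methylthio member. Placed along the path, the transition state of the trifluoromethyl member is central, while the transition state of the methylthio member is early.

The step ends at carbon dioxide and the benzene ring, where the reaction energy in electronic energy between the minima at the two ends of the path at ωB97M-V/def2-TZVP//B3LYP-D3(BJ)/def2-SVP in the gas phase for the trifluoromethyl member, -49.3 kcal/mol, is lower than that for the methylthio member, -46.5 kcal/mol.

One last look, at the method that supplied the geometries. It gives the trifluoromethyl member a barrier for the trifluoromethyl member of 16.3 kcal/mol in electronic energy above the minimum at the reactant end of the path at B3LYP-D3(BJ)/def2-SVP in the gas phase. For the methylthio member it gives a barrier for the methylthio member of 14.4 kcal/mol in electronic energy above the minimum at the reactant end of the path at B3LYP-D3(BJ)/def2-SVP in the gas phase.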